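`C[Si](C)(C)O[C@@H:3]1[C:9](C)=[CH:1][O:8]1`

Notes to self, for later. C3 is a ring carbon carrying the trimethylsilyloxy group and one hydrogen. Next to it sits C9, which carries the methyl group, and C9 is double-bonded to C1, which carries one hydrogen. The ring as drawn has four members: C3, C9, C1 and O8.

The step as drawn: `C[Si](C)(C)O[C@@H:3]1[C:9](C)=[CH:1][O:8]1>>C[Si](C)(C)O/[CH:3]=[C:9](\C)[CH:1]=[O:8]`

Reading across the arrow, O8-C3 breaks. O8-C1 rises to a double bond, C9-C3 rises to a double bond, and C1-C9 drops to a single bond. The trimethylsilyloxy group stays on C3 and the methyl group stays on C9, now on an open chain.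

The step drawn here, read from left to right, is a four-electron ring opening of a 2H-oxete.

The saddle point and the minima on both sides were optimised at B3LYP-D3(BJ)/def2-SVP in the gas phase, and each other level here is a single point on those geometries. Which way does the barrier of this step shift at each other level, and by how much? And what is the barrier at each of them?

Barriers are counted from the reactant at its lowest located minimum; unless something else is named they are given in electronic energy, in the gas phase, at B3LYP-D3(BJ)/def2-SVP.

Taking the levels one at a time, in electronic energy in the gas phase, the change from B3LYP-D3(BJ)/def2-SVP to B3LYP/6-31G(d)//B3LYP-D3(BJ)/def2-SVP lowers the barrier, counted from the reactant at its lowest located minimum, by 1.2 kcal/mol. For the second basis set on the functional of the geometry, in electronic energy in the gas phase, the change from B3LYP-D3(BJ)/def2-SVP to B3LYP-D3(BJ)/def2-TZVP//B3LYP-D3(BJ)/def2-SVP lowers the barrier, counted from the reactant at its lowest located minimum, by 1.9 kcal/mol. With another functional on the basis set of the geometry, in electronic energy in the gas phase, the change from B3LYP-D3(BJ)/def2-SVP to PBE0-D3(BJ)/def2-SVP//B3LYP-D3(BJ)/def2-SVP raises the barrier, counted from the reactant at its lowest located minimum, by 2.9 kcal/mol. The remaining level has both another functional and another basis set, and there in electronic energy in the gas phase, the change from B3LYP-D3(BJ)/def2-SVP to ωB97X-D/6-311+G(d,p)//B3LYP-D3(BJ)/def2-SVP raises the barrier, counted from the reactant at its lowest located minimum, by 2.1 kcal/mol.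

Now the barriers themselves, level by level. In the calculation, the barrier in electronic energy above the reactant at its lowest located minimum in the gas phase, always with the saddle point and the minima on both sides as optimised at B3LYP-D3(BJ)/def2-SVP, comes to 14.7 kcal/mol at B3LYP-D3(BJ)/def2-SVP, 13.5 kcal/mol at B3LYP/6-31G(d), 12.7 kcal/mol at B3LYP-D3(BJ)/def2-TZVP, 17.6 kcal/mol at PBE0-D3(BJ)/def2-SVP and 16.8 kcal/mol at ωB97X-D/6-311+G(d,p).

Now the reaction energies, open chain against ring, in the same order of levels. The step starts from a -27.7 kcal/mol reaction energy in electronic energy between the separate, relaxed molecules of the two sides at B3LYP-D3(BJ)/def2-SVP in the gas phase. Next comes a -28.3 kcal/mol reaction energy in electronic energy between the separate, relaxed molecules of the two sides at B3LYP/6-31G(d)//B3LYP-D3(BJ)/def2-SVP in the gas phase. After that stands a -28.9 kcal/mol reaction energy in electronic energy between the separate, relaxed molecules of the two sides at B3LYP-D3(BJ)/def2-TZVP//B3LYP-D3(BJ)/def2-SVP in the gas phase. Then the calculation has a -23.6 kcal/mol reaction energy in electronic energy between the separate, relaxed molecules of the two sides at PBE0-D3(BJ)/def2-SVP//B3LYP-D3(BJ)/def2-SVP in the gas phase. The entry for the remaining level is a -25.2 kcal/mol reaction energy in electronic energy between the separate, relaxed molecules of the two sides at ωB97X-D/6-311+G(d,p)//B3LYP-D3(BJ)/def2-SVP in the gas phase.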